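In `CC(=O)/[CH:3]=[N+:2](/C)[O-:9].C/[CH:4]=[CH:8]/CO>>CC(=O)[C@H:3]1[N:2](C)[O:9][C@H:8](CO)[C@H:4]1C`, C3 carries an acetyl group and one hydrogen and stands double-bonded to N2. N2 carries a methyl group and the formal positive charge, and its third neighbour, O9, holds the formal negative charge. In the other molecule, C4 and C8 are joined by a double bond. C4 carries a methyl group, C8 a hydroxymethyl group, and each of these two carbons also has one hydrogen.

The step drawn here, read from left to right, is a 1,3-dipolar cycloaddition of a nitrone to an alkene.

Two bonds form, C3-C4 and O9-C8. C3-N2 drops to a single bond. C4-C8 drops to a single bond as well. The ring drawn on the right has five atoms: C3, N2, O9, C8 and C4. The carbon with the hydroxymethyl group is bonded to oxygen in that ring, and the carbon with the methyl group is bonded to C3, the carbon with the acetyl group. N2 and O9 are neighbours in the ring, and the drawn product carries no formal charge on either of them.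

Here the level is B3LYP-D3(BJ)/def2-SVP in the gas phase, energies are told in electronic energy and a barrier is measured from the complex of the two partners, save where something else is named. Further, by bond order is meant the Wiberg bond order in the IAO basis, by charge the IAO charge. Along the path the atoms to watch are C3 and C4, then O9 and C8. How far apart do these two pairs stand on the way up to the transition state? 24% into the stretch of the path in which the bonds change, the electronic energy at B3LYP-D3(BJ)/def2-SVP in the gas phase stands at 15.0 kcal/mol above the complex of the two partners; C3-C4 is 2.51 Å long (bond order 0.13), O9-C8 is 2.36 Å long (0.13).

Where does the transition state lie? The transition state is reached at 52% of the stretch of the path in which the bonds change. The calculated structure there is exo, with methyl as the reference group, and s-trans at the carbonyl group on C3. The reacting atoms form a ring of five atoms in it.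

How far have the bond changes come at that point? Judged by how far the bond changes have come at the transition state, 41% on average (under 40% early, over 60% late), the transition state is central; the per cent of the stretch says where it lies on the way, which is another measure. The path runs in one stage.

What does it take to reach this transition state? The path has a barrier that comes to 20.9 kcal/mol in electronic energy above the complex of the two partners at B3LYP-D3(BJ)/def2-SVP in the gas phase. Beside it, the calculation gives a barrier that comes to 22.9 kcal/mol in electronic energy above the complex of the two partners at ωB97M-V/def2-TZVP//B3LYP-D3(BJ)/def2-SVP in the gas phase.

What lengths do C3-C4 and O9-C8 reach on the far side of the transition state, and where does the energy stand there? 100% into the stretch of the path in which the bonds change, the electronic energy at B3LYP-D3(BJ)/def2-SVP in the gas phase stands at 7.1 kcal/mol below the complex of the two partners; C3-C4 is 1.62 Å long (bond order 0.91), O9-C8 is 1.55 Å long (0.86). The point at 100% of that stretch is not the path's end: its energy stands 6.6 kcal/mol above the minimum at the product end of the path. The step has a -13.7 kcal/mol reaction energy in electronic energy between the minima at the two ends of the path at B3LYP-D3(BJ)/def2-SVP in the gas phase. For steps of this kind the more reliable ωB97M-V/def2-TZVP puts the reaction energy about 7 kcal/mol lower than B3LYP-D3(BJ)/def2-SVP does, which would make it about -21 kcal/mol for this step.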